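How high is the barrier of this step, `C[N+:1](=[CH2:2])[N-:3]C(=O)C(F)(F)F.CC(C)[C:7]#[CH:5]>>CC(C)[C:7]1=[CH:5][N:3](C(=O)C(F)(F)F)[N:1](C)[CH2:2]1`, and how strongly does that number depend on the level of theory?

Start with the bonds. Two bonds form, C2-C7 and N3-C5. Nothing on the left comes apart, yet two bonds change as drawn: C2-N1 drops to a single bond, and C7-C5, drawn triple on the left, is drawn double on the right. Now look at what each atom carries. N1 bears a methyl group and the formal positive charge, and C2 is its methylene end. N3 bears the formal negative charge and the trifluoroacetyl group. In the alkyne, C5 is the terminal carbon with its hydrogen, and C7 carries the isopropyl group. With C2 joined to C7 and N3 joined to C5, the atoms N1, C2, C7, C5 and N3 make up a ring, and the formal charges are gone.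

The step drawn here, read from left to right, is a 1,3-dipolar cycloaddition of an azomethine imine to an alkyne.

The saddle point and the minima on both sides were optimised at B3LYP-D3(BJ)/def2-SVP, the level of the geometry. Every other level here is a single point on those structures. Two questions are open. How high does the saddle point stand at the geometry's own level? And what do the other levels give for the same structures?

Unless something else is named, an energy here is an electronic energy at B3LYP-D3(BJ)/def2-SVP in the gas phase and a barrier is counted from the separated molecules.

The calculation finds a barrier that comes to 7.2 kcal/mol above the separated molecules, in electronic energy at B3LYP-D3(BJ)/def2-SVP in the gas phase. The full step comes with a -60.8 kcal/mol reaction energy between the separate, relaxed molecules of the two sides, in electronic energy at B3LYP-D3(BJ)/def2-SVP in the gas phase.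

Now take M06-2X/def2-TZVP, as a single point on those structures. For the saddle point, this single point yields a barrier that comes to 14.0 kcal/mol above the separated molecules, in electronic energy at M06-2X/def2-TZVP//B3LYP-D3(BJ)/def2-SVP in the gas phase. The full step carries a -55.3 kcal/mol reaction energy between the separate, relaxed molecules of the two sides, in electronic energy at M06-2X/def2-TZVP//B3LYP-D3(BJ)/def2-SVP in the gas phase. In electronic energy in the gas phase, the change from B3LYP-D3(BJ)/def2-SVP to M06-2X/def2-TZVP//B3LYP-D3(BJ)/def2-SVP raises the barrier, counted from the separated molecules, by 6.8 kcal/mol.

Next comes ωB97X-D/def2-TZVP, again as a single point. The saddle point now stands with a barrier that comes to 14.2 kcal/mol above the separated molecules, in electronic energy at ωB97X-D/def2-TZVP//B3LYP-D3(BJ)/def2-SVP in the gas phase. For the full step, the calculation has a -58.5 kcal/mol reaction energy between the separate, relaxed molecules of the two sides, in electronic energy at ωB97X-D/def2-TZVP//B3LYP-D3(BJ)/def2-SVP in the gas phase. In electronic energy in the gas phase, the change from B3LYP-D3(BJ)/def2-SVP to ωB97X-D/def2-TZVP//B3LYP-D3(BJ)/def2-SVP raises the barrier, counted from the separated molecules, by 7.0 kcal/mol.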